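The bonds to be made and broken are named by the atom labels of this reaction: `CC/[CH:6]=[N+:5](/C)[O-:1].C[C:7]([N+](=O)[O-])=[CH2:4]>>CC[C@H:6]1[N:5](C)[O:1][CH2:4][C@:7]1(C)[N+](=O)[O-]`. As drawn, from left to right, this step is a 1,3-dipolar cycloaddition of a nitrone to an alkene. Two bonds form, C6-C7 and O1-C4, and each joins an atom of the nitrone to an atom of the alkene. The nitrone `CC/[CH:6]=[N+:5](/C)[O-:1]` has C6 as a carbon with one hydrogen and an ethyl group, double-bonded to N5; N5 bears a methyl group and a formal positive charge, and O1, singly bonded to N5, bears a formal negative charge. The alkene `C[C:7]([N+](=O)[O-])=[CH2:4]` has C4 as a methylene end, and C7 bears a methyl group and a nitro group. What is gone on the product side is one bond of each double bond: C6-N5 drops to a single bond, and C7-C4 drops to a single bond. The product `CC[C@H:6]1[N:5](C)[O:1][CH2:4][C@:7]1(C)[N+](=O)[O-]` is one molecule holding a five-membered ring of O1, C4, C7, C6 and N5. In that ring N5 is a neutral nitrogen bonded to C6, O1 and its methyl group, and O1 carries no formal charge. C6 and C7 are stereocentres, each drawn with a defined configuration. Electronic energies in the gas phase are used throughout; both levels are run on one set of geometries, from B3LYP-D3(BJ)/def2-SVP; each reaction energy is taken between the separate, relaxed molecules of the two sides. From M06-2X/def2-TZVP to ωB97M-V/def2-TZVP this step's reaction energy goes from -29.1 kcal/mol to -30.8 kcal/mol; that is a shift of -1.7 kcal/mol. Within the class, over 482 counted steps, the shift has a median of -1.6 kcal/mol, eight of ten from -2.5 kcal/mol to -0.8 kcal/mol; among those counted, this step lies inside that span. On a further step of the class, take 1.6 kcal/mol off its reaction energy at M06-2X/def2-TZVP to estimate the one at ωB97M-V/def2-TZVP; 0.9 kcal/mol is the margin (how far that span reaches from its median); such a margin covers the move from one level to the other and says nothing of the error left at the second. On this step: -29.1 kcal/mol less 1.6 kcal/mol gives -30.7 kcal/mol, where ωB97M-V/def2-TZVP gives -30.8 kcal/mol; the difference, 0.1 kcal/mol, is inside the margin.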